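The bonds to be made and broken are read from `N#CC[C:3]#[N+:9][N-:6][C:1]1=[C:8]([CH3:2])CCCC1>>N#CC/[CH:3]=[N:9]/[N:6]=[C:1]1/CCCC[C:8]1=[CH2:2]`: H2-C3 forms and H2-C2 breaks. The step drawn here, read from left to right, is a [1,6] shift of hydrogen from a methyl group, cis to the dipole on the far carbon of the vinyl group, to the nitrile carbon of an N-vinyl nitrile imine, giving an azine. This shift is one of two rival steps of this nitrile imine, and this calculation does not show it to beat the other, ring closure to a 4H-pyrazole. The reactant is a nitrile imine built on a six-membered carbocycle. Within that ring C1 and C8 share a double bond; C1 carries N6, and C8 carries the methyl group C2, one of whose three hydrogens is H2. The dipole runs through N6, formally negative, to N9, formally positive, and N9 is triply bonded to C3. C3 bears a cyanomethyl group and holds no hydrogen in the reactant. H2 passes from C2 to C3. On the product side C3 carries the former H2 and the cyanomethyl group, and its link to N9 is a double bond. C2 is left with two hydrogens, and C2-C8 rises to a double bond, which makes C2 a methylene end outside the ring. C8-C1 drops to a single bond. C1-N6 rises to a double bond, the second carbon-nitrogen double bond of the azine. The product, unlike the reactant, carries no formal charge on any atom. The comparison is of electronic energies in the gas phase; the two levels differ in how the energy is computed, not in the structures: the geometries are those of B3LYP-D3(BJ)/def2-SVP; by reaction energy is meant the difference between the reactant and the product, each at its lowest located minimum. For this step the calculation gives a reaction energy of -19.0 kcal/mol at B3LYP-D3(BJ)/def2-SVP and of -21.0 kcal/mol at B3LYP-D3(BJ)/def2-TZVP: a shift of -2.0 kcal/mol. Within the class, over 99 counted steps, shifts run from -1.9 kcal/mol to -0.7 kcal/mol in eight cases of ten, with a median of -1.4 kcal/mol; among those counted, this step lies under that span. With a further step of this class in hand, take 1.4 kcal/mol off its reaction energy at B3LYP-D3(BJ)/def2-SVP to estimate the one at B3LYP-D3(BJ)/def2-TZVP; 0.7 kcal/mol is the margin, as far as that span reaches from the median; such a margin covers the move from one level to the other and says nothing of the error left at the second. This step by the rule: -19.0 kcal/mol less 1.4 kcal/mol comes to -20.4 kcal/mol; the calculation at B3LYP-D3(BJ)/def2-TZVP has -21.0 kcal/mol; the difference, 0.6 kcal/mol, is inside the margin; taken over unchanged, the value at B3LYP-D3(BJ)/def2-SVP would lie 2.0 kcal/mol from the one at B3LYP-D3(BJ)/def2-TZVP; since the margin is the span's longer side, a step beyond the end nearer the median can still lie inside it.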